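`CC(C)(c1ccc(F)cc1)[C:2]#[CH:8].C[S:7][OH:4]`

Which bonds are new and which are gone when this sulfenic acid adds to this alkyne, and what stands at each reacting atom? C2, the inner alkyne carbon, is bonded to a carbon that carries two methyl groups and a phenyl ring with fluorine para to the point of attachment; C8, the outer alkyne carbon, carries one hydrogen. S7 carries a methyl group and O4, and O4 carries H4. The reaction as drawn is `CC(C)(c1ccc(F)cc1)[C:2]#[CH:8].C[S:7][OH:4]>>CC(C)(c1ccc(F)cc1)/[CH:2]=[CH:8]/[S@:7](C)=[O:4]`. The step drawn here, read from left to right, is a syn addition of a sulfenic acid to an alkyne over five centres, giving the vinyl sulfoxide.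

The left side holds two molecules. The alkyne `[CH:8]#[C:2]C(C)(C)c1ccc(F)cc1` has its triple bond at the end of the chain, and the sulfenic acid `C[S:7][OH:4]` is an open chain of methyl carbon, S7, O4 and H4. The right side holds one molecule, the vinyl sulfoxide `C[S@:7](=[O:4])/[CH:8]=[CH:2]/C(C)(C)c1ccc(F)cc1`. New on the product side are C2-H4 and C8-S7; gone is O4-H4. H4 passes from O4 to C2. C2-C8 is drawn triple on the left and double on the right. The sulfur-oxygen bond is drawn single in the acid and double in the product, where O4 carries no hydrogen. S7 has three neighbours in the product, the methyl carbon, O4 and C8, and is drawn with a defined configuration. C2 carries the former H4 and the carbon with the two methyl groups; C8 carries S7 and its original hydrogen. Across C2-C8, S7 and H4 are drawn on the same side, and S7 stands opposite the carbon with the two methyl groups. No formal charge is drawn on any atom, on either side.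

Each reaction energy is taken between the separate, relaxed molecules of the two sides; electronic energies in the gas phase are used throughout; both levels are run on one set of geometries, from B3LYP-D3(BJ)/def2-SVP. The reaction energy of this step is -26.3 kcal/mol at B3LYP-D3(BJ)/def2-SVP, -32.4 kcal/mol at B3LYP-D3(BJ)/def2-TZVP, a shift of -6.1 kcal/mol. Over 289 counted steps of this class, the shift has a median of -5.9 kcal/mol, eight of ten from -6.6 kcal/mol to -4.5 kcal/mol; among those counted, this step lies inside that span. With a further step of this class in hand, take 5.9 kcal/mol off the value at B3LYP-D3(BJ)/def2-SVP, and the result estimates that step's reaction energy at B3LYP-D3(BJ)/def2-TZVP, allowing 1.4 kcal/mol, that span's farthest reach from its median; that margin is on the change of level alone. This step by the rule: -26.3 kcal/mol less 5.9 kcal/mol comes to -32.2 kcal/mol; the value computed at B3LYP-D3(BJ)/def2-TZVP is -32.4 kcal/mol, 0.2 kcal/mol away, inside the margin.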